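Let us start with what sits on the reacting atoms. Here is the first molecule, `C[C:5]#[N+:9][S-:3]`. It is a three-atom chain: C5 carries a methyl group and is joined by a triple bond to N9, which bears the positive formal charge, and N9 holds the terminal sulfur S3, which bears the negative formal charge. Here is its partner, `CC(=O)c1ccc([C:1]#[CH:8])cc1`. C1 and C8 share a triple bond. C8 carries only its hydrogen, and C1 carries a benzene ring with an acetyl group para to the alkyne.

Each end of the chain can reach either alkyne carbon, and that gives us a fork. On one branch, `C[C:5]#[N+:9][S-:3].CC(=O)c1ccc([C:1]#[CH:8])cc1>>CC(=O)c1ccc(-[c:1]2[s:3][n:9][c:5](C)[cH:8]2)cc1`, the new bonds are C5-C8 and S3-C1, and we call this the substituted carbon at sulfur path. On the other branch, `C[C:5]#[N+:9][S-:3].CC(=O)c1ccc([C:1]#[CH:8])cc1>>CC(=O)c1ccc(-[c:1]2[c:5](C)[n:9][s:3][cH:8]2)cc1`, the new bonds are C5-C1 and S3-C8, and this is the substituted carbon at carbon path. Either way a five-membered ring closes, holding sulfur, nitrogen and three carbons. Drawn out, the two products are `CC(=O)c1ccc(-c2cc(C)ns2)cc1` and `CC(=O)c1ccc(-c2csnc2C)cc1`. In the first, the aryl-bearing ring carbon touches sulfur; in the second, it touches the methyl-bearing carbon.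

From the structures alone, the forecaster reasoned that the carbon end of the chain would be the end most sensitive to what sits on the alkyne carbon it meets. The forecaster thought that the methyl group on C5 would make matters worse at the aryl-bearing C1. It reasoned that sending C5 to the bare C8 would avoid this trouble, and that the long, soft sulfur would take C1 with ease. The forecaster expected that the substituted carbon at sulfur path would have the lower barrier, and that a clear gap would separate it from the other.

What follows is electronic energy at ωB97M-V/def2-TZVP on geometries from B3LYP-D3(BJ)/def2-SVP in the gas phase wherever nothing else is named, with each barrier counted from the separated molecules. On the order of the two barriers, the blind forecast that the substituted carbon at sulfur path would have the lower barrier does not hold: the barrier in electronic energy above the separated molecules at ωB97M-V/def2-TZVP//B3LYP-D3(BJ)/def2-SVP in the gas phase on the substituted carbon at sulfur path, 11.4 kcal/mol, is higher than that on the substituted carbon at carbon path, 9.6 kcal/mol. The blind forecast of 2.5 kcal/mol for the gap by which the substituted carbon at sulfur path would lie below the other, both barriers taken in electronic energy above the separated molecules at ωB97M-V/def2-TZVP//B3LYP-D3(BJ)/def2-SVP in the gas phase, came out 4.3 kcal/mol too large.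

Setting the two heights side by side, the barrier in electronic energy above the separated molecules at ωB97M-V/def2-TZVP//B3LYP-D3(BJ)/def2-SVP in the gas phase of the substituted carbon at sulfur path lies 1.8 kcal/mol above that of the substituted carbon at carbon path. The substituted carbon at carbon path is favoured over the substituted carbon at sulfur path, of the paths computed. For the two products we drew, the reaction energy in electronic energy between the separate, relaxed molecules of the two sides at ωB97M-V/def2-TZVP//B3LYP-D3(BJ)/def2-SVP in the gas phase on the substituted carbon at carbon path, -84.6 kcal/mol, and that on the substituted carbon at sulfur path, -85.2 kcal/mol, are about the same. There is a second pair of barrier numbers for our board. The barrier in electronic energy above the separated molecules at B3LYP-D3(BJ)/def2-SVP in the gas phase on the substituted carbon at carbon path, 5.5 kcal/mol, and that on the substituted carbon at sulfur path, 5.8 kcal/mol, are about the same.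

Now we draw both saddle points, each with its two forming bonds. On the substituted carbon at carbon path, C1 bonds to C5; on the substituted carbon at sulfur path, C1 bonds to S3. Before we compare them we fix our terms: by bond order is meant the Wiberg bond order in the IAO basis, by charge the IAO charge, at B3LYP-D3(BJ)/def2-SVP. How far along its path does each saddle point stand? The transition state is early in both paths. Comparing the two structures, the two paths are about the same in the mean share of their change in bond order that the two forming bonds have made, the charge on C5 and the synchronicity, all at the transition state.

We go on to the other reacting atoms, beginning with the alkyne carbons. The calculation has -0.09 e on C1 at the transition state of the substituted carbon at carbon path and -0.20 e on C8. Turning to the other saddle point, we find 0.00 e on C1 at the transition state of the substituted carbon at sulfur path and -0.25 e on C8. Sulfur is the atom we come to next. The charge on S3 at the transition state of the substituted carbon at carbon path, 0.06 e, is more positive than that at the transition state of the substituted carbon at sulfur path, -0.01 e. Does the charge on S3 at the transition state go along with the barrier in this pair?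

In this pair the lower barrier in electronic energy above the separated molecules at ωB97M-V/def2-TZVP//B3LYP-D3(BJ)/def2-SVP in the gas phase goes with the more positive charge on S3 at the transition state.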